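What can be trusted before any energy is known? Start with the drawing: `Clc1ccccc1/[CH:9]=[CH:4]/[CH2:5][B:1]1OCCO1>>Clc1ccccc1[C@H:9]([CH:4]=[CH2:5])[B:1]1OCCO1`. On the left, C9 carries the ortho-chlorophenyl ring and is double-bonded to C4, while C5 is a methylene end bonded to B1. The ring on boron has five members, two of them oxygen. On the right, boron and the aryl ring share C9, and C5 has become the end of a vinyl group.

As drawn, from left to right, this step is a 1,3-borotropic shift of an allylboron compound.

What must change is plain enough: B1-C9 forms and B1-C5 breaks. C5-C4 gains double-bond character and C4-C9 drops to a single bond.

How hard should that be? The forecaster reasoned that the oxygen lone pairs would feed the empty orbital on boron and leave it a weaker acceptor. It reasoned that such a boron would stabilise the bridging transition state considerably less. The forecaster expected the chlorophenyl ring on C9 to ease the climb somewhat by stabilising negative character developing at that carbon. And where should the step end? The forecaster reasoned that the double bond would give up its conjugation with the ring. It expected that cost to be only partly repaid by the benzylic carbon-boron bond and the more substituted C9. The product should then lie above the reactant.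

What has to be fixed before an energy means anything? Energies are given in electronic energy at ωB97M-V/def2-TZVP//B3LYP-D3(BJ)/def2-SVP in the gas phase, unless something else is named, and a barrier is counted from the reactant at its lowest located minimum.

How high is the climb, then? The calculation arrives at a barrier of 40.3 kcal/mol in electronic energy above the reactant at its lowest located minimum at ωB97M-V/def2-TZVP//B3LYP-D3(BJ)/def2-SVP in the gas phase. On the height of the climb, the blind forecast of 33.0 kcal/mol for the barrier in electronic energy above the reactant at its lowest located minimum at ωB97M-V/def2-TZVP//B3LYP-D3(BJ)/def2-SVP in the gas phase came out 7.3 kcal/mol too low.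

Does the count depend on which minimum serves as its start? Another starting point gives a barrier of 40.3 kcal/mol in electronic energy above the minimum at the reactant end of the path at ωB97M-V/def2-TZVP//B3LYP-D3(BJ)/def2-SVP in the gas phase.

And the method? With the geometries kept, the barrier in electronic energy above the reactant at its lowest located minimum in the gas phase, always with the saddle point and the minima on both sides as optimised at B3LYP-D3(BJ)/def2-SVP, comes to 41.5 kcal/mol at B3LYP-D3(BJ)/def2-SVP, 38.0 kcal/mol at M06-2X/6-31G(d), 36.6 kcal/mol at PBE0-D3(BJ)/def2-SVP, 38.5 kcal/mol at PBE0-D3(BJ)/def2-TZVP and 40.3 kcal/mol at ωB97M-V/def2-TZVP. How far does each method move the number from the one that shaped the geometries? Set against B3LYP-D3(BJ)/def2-SVP, M06-2X/6-31G(d)//B3LYP-D3(BJ)/def2-SVP lowers the barrier, counted from the reactant at its lowest located minimum, by 3.5 kcal/mol, both in electronic energy in the gas phase. Next, set against B3LYP-D3(BJ)/def2-SVP, PBE0-D3(BJ)/def2-SVP//B3LYP-D3(BJ)/def2-SVP lowers the barrier, counted from the reactant at its lowest located minimum, by 4.9 kcal/mol, both in electronic energy in the gas phase. Finally, set against B3LYP-D3(BJ)/def2-SVP, PBE0-D3(BJ)/def2-TZVP//B3LYP-D3(BJ)/def2-SVP lowers the barrier, counted from the reactant at its lowest located minimum, by 3.0 kcal/mol, both in electronic energy in the gas phase.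

Where does the step lead? The step shows a reaction energy of 3.5 kcal/mol in electronic energy between the minima at the two ends of the path at ωB97M-V/def2-TZVP//B3LYP-D3(BJ)/def2-SVP in the gas phase. It also shows a reaction energy of 4.7 kcal/mol in electronic energy between the minima at the two ends of the path at B3LYP-D3(BJ)/def2-SVP in the gas phase. It further shows a reaction energy of 2.2 kcal/mol in electronic energy between the separate, relaxed molecules of the two sides at ωB97M-V/def2-TZVP//B3LYP-D3(BJ)/def2-SVP in the gas phase. The blind forecast of 4.0 kcal/mol for the reaction energy in electronic energy between the separate, relaxed molecules of the two sides at ωB97M-V/def2-TZVP//B3LYP-D3(BJ)/def2-SVP in the gas phase came out 1.8 kcal/mol too high, which counts as a hit.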